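`COC(OC)[C:2]([C:3](C)=[CH2:6])=[N+:4]=[N-:7]`

Which bonds have to be made and broken among C2, C3, C6, N4 and N7 in `COC(OC)[C:2]([C:3](C)=[CH2:6])=[N+:4]=[N-:7]>>COC(OC)[C:2]1=[C:3](C)[CH2:6][N:7]=[N:4]1`?

The step drawn here, read from left to right, is a 1,5-electrocyclisation of a vinyldiazo compound to a 3H-pyrazole.

What is made? C6-N7 is the one new bond, and it joins the methylene end of the reactant to the terminal nitrogen of the diazo group. No bond is drawn as broken.

Which other bonds change as drawn? In the reactant the carbon-carbon double bond is C3-C6, and it drops to a single bond. C2-C3, single in the reactant, rises to a double bond, and C2-N4 drops from a double to a single bond.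

What sits at these atoms? C2 bears N4 and a carbon that carries two methoxy groups and one hydrogen. C3 bears a methyl group, and C6 bears two hydrogens. N4 has a formal positive charge and N7 a formal negative charge.

What does the product look like? It has a ring of five atoms, running C2, C3, C6, N7, N4 and back to C2, and it carries no formal charge.

The level is B3LYP-D3(BJ)/def2-SVP throughout, and the kind of energy is electronic; each barrier stands above the reactant at its lowest located minimum; the geometries are those optimised in the gas phase, and a solvent model enters by single-point energies on them.

For this step the calculation gives a barrier of 24.8 kcal/mol in a conductor-like polarizable continuum model of acetonitrile and of 24.5 kcal/mol in the SMD (solvation model based on density) continuum model of acetonitrile; that makes a shift of -0.3 kcal/mol.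

Taking the 97 counted steps of the class together, the barrier shifts by a median of -0.6 kcal/mol, in eight of ten steps by -0.7 kcal/mol to -0.3 kcal/mol; this step belongs to those counted and lies at the upper edge of that span.

Turning to a further step of this class, take 0.6 kcal/mol off the value in the conductor-like model of acetonitrile, and the result estimates that step's barrier in the SMD model of acetonitrile, plus or minus 0.3 kcal/mol (so far does the span reach from its median); the margin tells how well the one model's barrier can stand in for the other's, nothing on either model's accuracy.

For the step at hand, 24.8 kcal/mol less 0.6 kcal/mol gives 24.2 kcal/mol, while the SMD model of acetonitrile gives 24.5 kcal/mol; the two lie 0.3 kcal/mol apart, inside the margin; with nothing taken off the gap would be the same, 0.3 kcal/mol.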